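I start with the drawings, group by group. The methyl member runs `C[C:4]#[N+:8][CH2-:5].C[C:6](C)=[CH:2]C(F)(F)F>>C[C:4]1=[N:8][CH2:5][C:6](C)(C)[C@@H:2]1C(F)(F)F`, and the hydrogen member runs `[CH:4]#[N+:8][CH2-:5].C[C:6](C)=[CH:2]C(F)(F)F>>C[C:6]1(C)[CH2:5][N:8]=[CH:4][C@H:2]1C(F)(F)F`. Both use the alkene `C[C:6](C)=[CH:2]C(F)(F)F`. In it, C6 carries two methyl groups, and C2 carries one hydrogen and the trifluoromethyl group. In the other molecule the reacting atoms are C4, N8 and the methylene end C5, with N8 standing between the two carbons. C4 carries the group that varies: a methyl group in one member, a hydrogen in the other. Nothing else differs.

Now the bonds. Two bonds form, C4-C2 and C5-C6. C2-C6 drops to a single bond, and C4-N8 drops from a triple to a double bond. The product holds a five-membered ring. I fix where the change sits: directly on C4, an atom that gains a bond. C5 lies two bonds away from C4, through N8.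

That gives me my questions, and I write them down plainly. How high is the barrier in each member? Which of the two new bonds has come further at each transition state? What charge sits on C4, and what on C5? Where does each step end?

I need an energy now. Here is my convention: unless the sentence names something else, read every energy as electronic energy at ωB97M-V/def2-TZVP on geometries from B3LYP-D3(BJ)/def2-SVP in the gas phase and every barrier as measured from the separated molecules. In the calculation, going from the hydrogen member to the methyl member lowers the barrier in electronic energy above the separated molecules at ωB97M-V/def2-TZVP//B3LYP-D3(BJ)/def2-SVP in the gas phase by 2.9 kcal/mol, from 7.8 kcal/mol to 4.9 kcal/mol. I hold on to that and move to the transition states.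

Bonds and charges come next, and the bond orders are of Wiberg's kind, in the IAO basis and the charges are IAO charges, at B3LYP-D3(BJ)/def2-SVP. I place each transition state on the path: the transition state is early in both members.

The varied group stands on C4. The bond to ask about is C4-C2, and then C5-C6. I take the methyl member: at the transition state of the methyl member, C5-C6 and C4-C2 are about equally far along. I take the hydrogen member: at the transition state of the hydrogen member, C5-C6 and C4-C2 are about equally far along. Setting the two members side by side, I find that the two members are about the same in the share of its change in bond order that C4-C2 has made, the share of its change in bond order that C5-C6 has made, the charge on C2 and the charge on C6, all at the transition state.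

I turn to the atom that carries the group. What charge does the calculation put on C4? The charge on C4 at the transition state of the hydrogen member, -0.09 e, is more negative than that at the transition state of the methyl member, 0.08 e. And on the methylene end, C5? The charge on C5 at the transition state of the methyl member, -0.27 e, is more negative than that at the transition state of the hydrogen member, -0.24 e.

I follow each step down to its product. Computed for both, the reaction energy in electronic energy between the separate, relaxed molecules of the two sides at ωB97M-V/def2-TZVP//B3LYP-D3(BJ)/def2-SVP in the gas phase for the methyl member, -77.4 kcal/mol, is lower than that for the hydrogen member, -74.9 kcal/mol.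

I go back to the two barriers. The calculation also has it that the barrier in electronic energy above the separated molecules at B3LYP-D3(BJ)/def2-SVP in the gas phase for the methyl member, 0.8 kcal/mol, is lower than that for the hydrogen member, 4.3 kcal/mol.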